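`FC(F)(F)[C:3](=[CH2:2])/[CH:9]=[CH:6]\[CH3:4]`

A: The bonds to be made and broken: H4-C2 forms and H4-C4 breaks. H4 leaves the methyl carbon C4 and arrives at the methylene carbon C2.

B: Show me the chain that links the two ends.

A: The reactant is `FC(F)(F)[C:3](=[CH2:2])/[CH:9]=[CH:6]\[CH3:4]`. C2 is doubly bonded to C3, which bears the trifluoromethyl group. C3 is joined to C9, C9 is doubly bonded to C6, and C6 carries the methyl carbon C4.

B: Then the chain has to be redrawn when the hydrogen moves. How?

A: C3-C2 drops to a single bond and C6-C9 drops to a single bond. C9-C3 rises to a double bond and C4-C6 rises to a double bond. The product is `FC(F)(F)/[C:3]([CH3:2])=[CH:9]/[CH:6]=[CH2:4]`: C2 is now a methyl group next to the trifluoromethyl group on C3, and C4 is a terminal methylene.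

B: A diene on either side, then, with one hydrogen moved. How high is the saddle point between them, and how much does the answer depend on the level that is asked?

A: The convention comes before any energy: the level is B3LYP-D3(BJ)/def2-SVP in the gas phase and the energies are given in electronic energy, unless something else is named; a barrier is counted from the reactant at its lowest located minimum. The saddle point and the minima on both sides were optimised there, and every other level is a single point on those structures.

B: And the level of the geometries itself?

A: For the hydrogen shift it yields a 33.1 kcal/mol barrier in electronic energy above the reactant at its lowest located minimum at B3LYP-D3(BJ)/def2-SVP in the gas phase. Across the step the calculation finds a -4.5 kcal/mol reaction energy in electronic energy between the separate, relaxed molecules of the two sides at B3LYP-D3(BJ)/def2-SVP in the gas phase.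

B: Take the relative of that level next.

A: There the step has a 35.3 kcal/mol barrier in electronic energy above the reactant at its lowest located minimum at B3LYP/6-31G(d)//B3LYP-D3(BJ)/def2-SVP in the gas phase. Against the level of the geometries, in electronic energy in the gas phase, the change from B3LYP-D3(BJ)/def2-SVP to B3LYP/6-31G(d)//B3LYP-D3(BJ)/def2-SVP raises the barrier, counted from the reactant at its lowest located minimum, by 2.1 kcal/mol. The two sides are separated by a -4.7 kcal/mol reaction energy in electronic energy between the separate, relaxed molecules of the two sides at B3LYP/6-31G(d)//B3LYP-D3(BJ)/def2-SVP in the gas phase.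

B: What does the level with the other dispersion-corrected hybrid say?

A: The computed value is a 32.2 kcal/mol barrier in electronic energy above the reactant at its lowest located minimum at PBE0-D3(BJ)/def2-TZVP//B3LYP-D3(BJ)/def2-SVP in the gas phase. As for the shift, in electronic energy in the gas phase, the change from B3LYP-D3(BJ)/def2-SVP to PBE0-D3(BJ)/def2-TZVP//B3LYP-D3(BJ)/def2-SVP moves the barrier, counted from the reactant at its lowest located minimum, by 0.9 kcal/mol, which counts as about the same.

B: Then the two levels that share a functional and differ in basis set.

A: With the Pople-type basis the step shows a 36.8 kcal/mol barrier in electronic energy above the reactant at its lowest located minimum at M06-2X/6-311+G(d,p)//B3LYP-D3(BJ)/def2-SVP in the gas phase, and in electronic energy in the gas phase, the change from B3LYP-D3(BJ)/def2-SVP to M06-2X/6-311+G(d,p)//B3LYP-D3(BJ)/def2-SVP raises the barrier, counted from the reactant at its lowest located minimum, by 3.6 kcal/mol. With the other basis it shows a 37.1 kcal/mol barrier in electronic energy above the reactant at its lowest located minimum at M06-2X/def2-TZVP//B3LYP-D3(BJ)/def2-SVP in the gas phase, and in electronic energy in the gas phase, the change from B3LYP-D3(BJ)/def2-SVP to M06-2X/def2-TZVP//B3LYP-D3(BJ)/def2-SVP raises the barrier, counted from the reactant at its lowest located minimum, by 3.9 kcal/mol.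

B: And their reaction energies?

A: In the same order, a -3.6 kcal/mol reaction energy in electronic energy between the separate, relaxed molecules of the two sides at M06-2X/6-311+G(d,p)//B3LYP-D3(BJ)/def2-SVP in the gas phase and a -3.7 kcal/mol reaction energy in electronic energy between the separate, relaxed molecules of the two sides at M06-2X/def2-TZVP//B3LYP-D3(BJ)/def2-SVP in the gas phase.

B: One level is left.

A: It assigns the step a 36.8 kcal/mol barrier in electronic energy above the reactant at its lowest located minimum at ωB97X-D/def2-TZVP//B3LYP-D3(BJ)/def2-SVP in the gas phase, beside a -3.6 kcal/mol reaction energy in electronic energy between the separate, relaxed molecules of the two sides at ωB97X-D/def2-TZVP//B3LYP-D3(BJ)/def2-SVP in the gas phase. For this level, in electronic energy in the gas phase, the change from B3LYP-D3(BJ)/def2-SVP to ωB97X-D/def2-TZVP//B3LYP-D3(BJ)/def2-SVP raises the barrier, counted from the reactant at its lowest located minimum, by 3.7 kcal/mol.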